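What has to happen to the bonds in `C[NH:6]/[C:4](O)=[N:8]\[CH2:9]C>>C[NH:6][CH2:9]C.O[C:4]#[N:8]`, and how far does its barrier depend on the kind of calculation?

Start with the bonds: C9-N6 forms, C9-N8 and N6-C4 break, and C4-N8 goes from the double bond as drawn to a triple bond. In this step a carbon-nitrogen bond forms, two carbon-nitrogen bonds break and a carbon-nitrogen double bond becomes a triple bond; the steps of its class, steps that start from one molecule, taken from a public data set and computed anew, all share this pattern of bonds between the same elements. Membership goes by the changing bonds and by which of them share an atom, not by what else the molecule bears; the largest member has 9 non-hydrogen atoms.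

Now the molecule itself. The single reactant is built around C4, which bears a hydroxyl group, a single bond to N6 and a double bond to N8. N6 carries a methyl group and one hydrogen. N8 carries C9, the methylene end of an ethyl group, and N8 has no hydrogen. The four atoms C4, N6, N8 and C9 are the reacting atoms, and at the saddle point they form a ring of four atoms. In the products the ethyl group stands on N6: C9 is now bonded to N6, which also bears the methyl group and its one hydrogen, and this secondary amine is one of the two new molecules. In the other molecule, C4 bears the hydroxyl group and a triple bond to N8, and N8 is bonded to C4 alone.

Electronic energies in the gas phase, barriers from the minimum at the reactant end of the path; both levels on geometries from B3LYP-D3(BJ)/def2-SVP. The barrier of this step: 91.5 kcal/mol at B3LYP-D3(BJ)/def2-SVP; 93.3 kcal/mol at ωB97M-V/def2-TZVP; the move, +1.8 kcal/mol. Eight of ten of the 36 steps of its class computed alike show a move between -4.3 kcal/mol and +1.8 kcal/mol, with a median of -2.5 kcal/mol: this step lies at the upper edge of that span. The class's median move, -2.5 kcal/mol, is smaller than the allowance, so it is the allowance that counts; for a next step of this class computed alike, add the class's median to its barrier at B3LYP-D3(BJ)/def2-SVP and allow 4.3 kcal/mol either way for the barrier at ωB97M-V/def2-TZVP: it held in eight of ten or more of these steps. With nothing added this step's barriers at B3LYP-D3(BJ)/def2-SVP and at ωB97M-V/def2-TZVP lie 1.8 kcal/mol apart; the sum with the median, 89.0 kcal/mol, is 4.3 kcal/mol off, within the allowance; on this step the median added makes the miss larger, not smaller. This step is one of the 36 steps counted.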